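The methyl member: `C[C@H]1C[C@@H:6]2[CH:8]=[N:9][C@@:3]1(C)[N:4]=[N:5]2>>C[C@H]1C[CH:6]=[CH:8][N:9]=[C:3]1C.[N:5]#[N:4]`

The ethylthio member: `CCS[C@H]1C[C@@H:6]2[CH:8]=[N:9][C@@:3]1(C)[N:4]=[N:5]2>>CCS[C@H]1C[CH:6]=[CH:8][N:9]=[C:3]1C.[N:5]#[N:4]`

One class holds both reactions shown: taken from left to right as drawn, either one is a retro-Diels-Alder loss of dinitrogen from the bridged adduct of an azine and an alkene or allene.

Same in both members: the left-hand side is one bridged bicyclic molecule, two bridgehead carbons tied by three two-atom bridges, and the right-hand side is two molecules, dinitrogen and a six-membered ring holding one nitrogen. The bridgeheads are C3 and C6. One bridge is N4-N5, one is C8-N9, and the third is all carbon: a methylene on C6, then the carbon bearing the changed group. C3-N4 and N5-C6 break, in both reactions. C3-N9 rises to a double bond, C6-C8 rises to a double bond and C8-N9 drops to a single bond. N4-N5, double on the left, is the triple bond of dinitrogen on the right. Now the changed group: the methyl member has a methyl group on that third-bridge carbon, and the ethylthio member has an ethylthio group there, bound through sulfur. The methyl group on C3 is a separate one, present in both members. On both sides the carbon bearing the changed group is bonded to C3, so the group sits next to an atom whose bonds change.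

Lower means more negative or less positive, and a lower member is named only where the two differ by more than 1.0 kcal/mol; neither kind of energy has structures of its own: structures and harmonic frequencies are those of B3LYP-D3(BJ)/def2-SVP; right-hand side less left-hand side, taken between the separate, relaxed molecules of the two sides: that is either member's reaction energy; the four reaction energies are computed at B3LYP-D3(BJ)/def2-SVP for the gas phase; in the free energies the temperature is 298.15 K and each molecule is an ideal gas at 1 atm; two product molecules have more free motion than the one reactant had, and only the free energy counts that gain of entropy.

The methyl member's reaction energy in electronic energy amounts to -31.6 kcal/mol, the ethylthio member's to -33.9 kcal/mol; the ethylthio member's reaction energy is the lower of the two, by 2.3 kcal/mol.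

The reaction energies in free energy are -47.0 kcal/mol (the methyl member) and -48.8 kcal/mol (the ethylthio member): the ethylthio member is lower in reaction energy by 1.8 kcal/mol.

The ethylthio member's reaction energy less the methyl member's equals the energy of an exchange on paper, in which the ethylthio member's reaction runs forwards and the methyl member's backwards.

The shifts from electronic energy to free energy are -15.4 kcal/mol (the methyl member) and -14.9 kcal/mol (the ethylthio member); that takes the difference from -2.3 kcal/mol to -1.8 kcal/mol: a change of 0.5 kcal/mol.

In this class, where 416 pairs of 385 reactions are counted, a pair's difference changes by a median of 0.2 kcal/mol, against 15.3 kcal/mol for a reaction energy alone, both as sizes; in eight pairs out of ten the change is 0.4 kcal/mol or less; for the 191 pairs that can be ranked in electronic energy, the ranking in free energy is the same in 174, reversed in none and too close to call in 17; this pair was itself counted for the class.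

On a further pair from this class, the difference in electronic energy serves as the estimate in free energy, to within 0.4 kcal/mol eight times out of ten; in 174 of the 191 ranked pairs the lower member stays the same; for a single reaction energy the median shift is 15.3 kcal/mol: at least twice a difference's 0.2 kcal/mol; agreement between the two settings is counted; the accuracy of the harmonic treatment is a separate matter.

This pair's own difference changes by 0.5 kcal/mol between the two settings, outside the rule's 0.4 kcal/mol; the ranking is the same both times: the ethylthio member lies lower in electronic energy and in free energy.

How often such an estimate holds was counted on some computed cases of the class; for further cases it may hold less often.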